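In the cation `C[N+:4](C)(C)[CH2:1]c1ccc(C#N)cc1`, the methylene carbon C1 carries the positively charged nitrogen N4 on one side and a benzene ring on the other. N4 also bears three methyl groups, and the ring holds a cyano group para to C1. The other partner, `[SH-:3]`, has its formal negative charge on S3. The reaction as drawn is `[SH-:3].C[N+:4](C)(C)[CH2:1]c1ccc(C#N)cc1>>N#Cc1ccc([CH2:1][SH:3])cc1.C[N:4](C)C`. As drawn, from left to right, this step is a bimolecular nucleophilic substitution at an onium salt by an anion. Across the arrow S3-C1 forms and C1-N4 breaks. The left side holds two opposite formal charges, while both molecules on the right, `N#Cc1ccc(CS)cc1` and `CN(C)C`, are neutral.

The forecaster judged this displacement to be easy. It reasoned that a soft, polarizable sulfur anion should suit a soft carbon centre. The forecaster thought that the positive charge should already weaken the C1-N4 bond and that the leaving group should depart as a neutral amine. The ring was expected to delocalize the partial charge at the benzylic position, and the para cyano group should ease the approach of the sulfur. For the reaction energy, the forecaster reasoned that the loss of two opposite charges should drive the step. The surrounding medium would stabilize the separated ions and hardly the neutral products, and that should offset the electrostatic gain. The step was still expected to be exothermic.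

How high is the saddle point between the two ends? The level is ωB97M-V/def2-TZVP//B3LYP-D3(BJ)/ma-def2-SVP (with p functions on hydrogen) in a conductor-like polarizable continuum model of acetonitrile, the energies are given in electronic energy and a barrier is counted from the separated molecules, unless something else is named; the geometries were optimised in that medium too. The calculation gives a 22.5 kcal/mol barrier at ωB97M-V/def2-TZVP//B3LYP-D3(BJ)/ma-def2-SVP (with p functions on hydrogen) in a conductor-like polarizable continuum model of acetonitrile, in electronic energy, above the separated molecules. On the height of this saddle point, the blind forecast of 12.0 kcal/mol for the barrier in electronic energy above the separated molecules at ωB97M-V/def2-TZVP//B3LYP-D3(BJ)/ma-def2-SVP (with p functions on hydrogen) in a conductor-like polarizable continuum model of acetonitrile proved 10.5 kcal/mol too low.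

The same saddle point can be quoted in other kinds of energy. Zero-point energy comes first, and with it the step has a 20.4 kcal/mol barrier at ωB97M-V/def2-TZVP//B3LYP-D3(BJ)/ma-def2-SVP (with p functions on hydrogen) in a conductor-like polarizable continuum model of acetonitrile, in electronic energy with zero-point energy, above the separated molecules. Enthalpy brings a 20.6 kcal/mol barrier at ωB97M-V/def2-TZVP//B3LYP-D3(BJ)/ma-def2-SVP (with p functions on hydrogen) in a conductor-like polarizable continuum model of acetonitrile, in enthalpy, above the separated molecules. In harmonic free energy the climb comes out as a 27.9 kcal/mol barrier at ωB97M-V/def2-TZVP//B3LYP-D3(BJ)/ma-def2-SVP (with p functions on hydrogen) in a conductor-like polarizable continuum model of acetonitrile, in free energy (harmonic, 1 atm), above the separated molecules. The low modes after Grimme give a 28.7 kcal/mol barrier at ωB97M-V/def2-TZVP//B3LYP-D3(BJ)/ma-def2-SVP (with p functions on hydrogen) in a conductor-like polarizable continuum model of acetonitrile, in free energy (low modes after Grimme, 1 atm), above the separated molecules. The standard state of a free energy fixes the reference pressure or concentration at which each species is counted. With the molar standard state, the harmonic free energy yields a 26.0 kcal/mol barrier at ωB97M-V/def2-TZVP//B3LYP-D3(BJ)/ma-def2-SVP (with p functions on hydrogen) in a conductor-like polarizable continuum model of acetonitrile, in free energy (harmonic, 1 M), above the separated molecules. The same standard state with the low modes after Grimme yields a 26.8 kcal/mol barrier at ωB97M-V/def2-TZVP//B3LYP-D3(BJ)/ma-def2-SVP (with p functions on hydrogen) in a conductor-like polarizable continuum model of acetonitrile, in free energy (low modes after Grimme, 1 M), above the separated molecules.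

From where is the barrier counted? All of the values so far start from the separated molecules. The minimum at the reactant end of the path, the complex of the two partners, is a second starting point. Counted from there, the saddle point has a 27.5 kcal/mol barrier at ωB97M-V/def2-TZVP//B3LYP-D3(BJ)/ma-def2-SVP (with p functions on hydrogen) in a conductor-like polarizable continuum model of acetonitrile, in electronic energy, above the complex of the two partners. In free energy with the low modes after Grimme, the same complex gives a 25.5 kcal/mol barrier at ωB97M-V/def2-TZVP//B3LYP-D3(BJ)/ma-def2-SVP (with p functions on hydrogen) in a conductor-like polarizable continuum model of acetonitrile, in free energy (low modes after Grimme, 1 atm), above the complex of the two partners.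

Where does the step lead? The path shows a reaction energy of -4.9 kcal/mol at ωB97M-V/def2-TZVP//B3LYP-D3(BJ)/ma-def2-SVP (with p functions on hydrogen) in a conductor-like polarizable continuum model of acetonitrile, in electronic energy, between the minima at the two ends of the path. The same path has a reaction energy of -1.4 kcal/mol at B3LYP-D3(BJ)/ma-def2-SVP (with p functions on hydrogen) in a conductor-like polarizable continuum model of acetonitrile, in electronic energy, between the minima at the two ends of the path. The two sides have a reaction energy of -6.5 kcal/mol at ωB97M-V/def2-TZVP//B3LYP-D3(BJ)/ma-def2-SVP (with p functions on hydrogen) in a conductor-like polarizable continuum model of acetonitrile, in electronic energy, between the separate, relaxed molecules of the two sides. The blind forecast of -25.0 kcal/mol for the reaction energy in electronic energy between the separate, relaxed molecules of the two sides at ωB97M-V/def2-TZVP//B3LYP-D3(BJ)/ma-def2-SVP (with p functions on hydrogen) in a conductor-like polarizable continuum model of acetonitrile proved 18.5 kcal/mol too low.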